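Notes to self, one-change pair. Both reactions use the same diazo partner, `[N-]=[N+]=Cc1ccccc1`, and both end in the same five-membered ring, closed onto a terminal alkyne. Drawn with labels, the trifluoromethoxy member is `c1ccc([CH:4]=[N+:8]=[N-:3])cc1.FC(F)(F)OC[C:9]#[CH:7]>>FC(F)(F)OC[C:9]1=[CH:7][N:3]=[N:8][C@@H:4]1c1ccccc1` and the difluoromethyl member is `c1ccc([CH:4]=[N+:8]=[N-:3])cc1.FC(F)C[C:9]#[CH:7]>>FC(F)C[C:9]1=[CH:7][N:3]=[N:8][C@H:4]1c1ccccc1`. The labels mean the same thing in both. C4 is the diazo carbon with the phenyl ring on it, N3 is the terminal nitrogen, C9 is the internal alkyne carbon and C7 is the terminal alkyne carbon. Two bonds form, C4-C9 and N3-C7.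

The one change is in the alkyne: `[CH:7]#[C:9]COC(F)(F)F` against `[CH:7]#[C:9]CC(F)F`. Each has a methylene carbon on C9, and that carbon carries the varied group, trifluoromethoxy in one member and difluoromethyl in the other. No atom of either group is a reacting atom. The methylene carbon stands between the group and C9, and C7 lies beyond C9.

Open questions: what does this swap do to the barrier, does anything shift at C4-C9 or N3-C7, and does the step end in a different place?

Energies now. Unless something else is named, barriers are counted from the separated molecules and given in electronic energy, in the gas phase, at ωB97M-V/def2-TZVP//B3LYP-D3(BJ)/def2-SVP. For this pair, from the trifluoromethoxy member to the difluoromethyl member the barrier in electronic energy above the separated molecules at ωB97M-V/def2-TZVP//B3LYP-D3(BJ)/def2-SVP in the gas phase goes up by 2.8 kcal/mol, from 12.2 kcal/mol to 15.0 kcal/mol.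

On to the two saddle points, where the reacting atoms form a ring of five atoms in each member. Bond orders are Wiberg bond orders in the IAO basis and charges are IAO charges, at B3LYP-D3(BJ)/def2-SVP. Where on the path does each one sit? The transition state is early in both members.

C9 is the reacting atom nearest the change. The bond to ask about next is C4-C9, then N3-C7. How long is each in the two members, and what charge sits on the four atoms that carry them? The two members are about the same in the C4-C9 distance, the N3-C7 distance, the charge on C4, the charge on N3, the charge on C9 and the charge on C7, all at the transition state.

How do the two new bonds stand against each other within one member? At the transition state of the difluoromethyl member, C4-C9 and N3-C7 are about equally far along.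

Then the end of the step. In both products C4-N8 drops to a single bond, C7-C9 drops from a triple to a double bond, and C4 sits in the ring beside C9. The reaction energy in electronic energy between the separate, relaxed molecules of the two sides at ωB97M-V/def2-TZVP//B3LYP-D3(BJ)/def2-SVP in the gas phase for the difluoromethyl member, -54.0 kcal/mol, is higher than that for the trifluoromethoxy member, -55.6 kcal/mol.

How far does the effect hang on the method? The barrier in electronic energy above the separated molecules at B3LYP-D3(BJ)/def2-SVP in the gas phase for the difluoromethyl member, 10.0 kcal/mol, is higher than that for the trifluoromethoxy member, 7.9 kcal/mol.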